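`Fc1ccccc1[C:2]#[N+:9][S-:6].CS[C:7]#[CH:5]`

How high is the barrier of the step below, and which of its possible values does that word stand for? C2 carries a phenyl ring with fluorine ortho to the point of attachment, and N9 links C2 to the terminal sulfur S6. In the other partner, C7 carries a methylthio group and C5, at the far end of the triple bond, carries hydrogen. The reaction as drawn is `Fc1ccccc1[C:2]#[N+:9][S-:6].CS[C:7]#[CH:5]>>CS[c:7]1[s:6][n:9][c:2](-c2ccccc2F)[cH:5]1`. The bonds C2-C5 and S6-C7 form, and the drawn product has a five-membered ring. The step drawn here, read from left to right, is a 1,3-dipolar cycloaddition of a nitrile sulfide to an alkyne.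

The forecaster reasoned that the methylthio group would polarise the alkyne toward attack by sulfur at C7, and that this should keep the barrier low. The forecaster expected the fluorophenyl ring to conjugate with the dipole and to raise the barrier marginally. The forecaster argued that an unstable dipole ending in an aromatic ring should give a strongly downhill reaction.

What follows is electronic energy at ωB97M-V/def2-TZVP on geometries from B3LYP-D3(BJ)/def2-SVP in the gas phase wherever nothing else is named, with each barrier counted from the separated molecules. The calculation places the saddle point at a barrier in electronic energy above the separated molecules at ωB97M-V/def2-TZVP//B3LYP-D3(BJ)/def2-SVP in the gas phase that comes to 10.2 kcal/mol. On this first figure, the blind forecast of 10.0 kcal/mol for the barrier in electronic energy above the separated molecules at ωB97M-V/def2-TZVP//B3LYP-D3(BJ)/def2-SVP in the gas phase was 0.2 kcal/mol too low, which counts as a hit.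

Zero-point energy comes next, with a barrier in electronic energy with zero-point energy above the separated molecules at ωB97M-V/def2-TZVP//B3LYP-D3(BJ)/def2-SVP in the gas phase that comes to 10.6 kcal/mol. Enthalpy brings a barrier in enthalpy above the separated molecules at ωB97M-V/def2-TZVP//B3LYP-D3(BJ)/def2-SVP in the gas phase that comes to 10.4 kcal/mol. For free energy, the harmonic treatment yields a barrier in free energy (harmonic, 1 atm) above the separated molecules at ωB97M-V/def2-TZVP//B3LYP-D3(BJ)/def2-SVP in the gas phase that comes to 22.6 kcal/mol. Going from electronic energy to free energy (harmonic, 1 atm) at B3LYP-D3(BJ)/def2-SVP in the gas phase raises the barrier, counted from the separated molecules, by 12.3 kcal/mol. With the low modes treated after Grimme, the calculation arrives at a barrier in free energy (low modes after Grimme, 1 atm) above the separated molecules at ωB97M-V/def2-TZVP//B3LYP-D3(BJ)/def2-SVP in the gas phase that comes to 23.6 kcal/mol.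

A standard state names the reference concentration or pressure of every species: for dissolved species a fixed molar concentration, for gases a fixed pressure. At that molar reference, the harmonic modes give a barrier in free energy (harmonic, 1 M) above the separated molecules at ωB97M-V/def2-TZVP//B3LYP-D3(BJ)/def2-SVP in the gas phase that comes to 20.7 kcal/mol. The low modes after Grimme give a barrier in free energy (low modes after Grimme, 1 M) above the separated molecules at ωB97M-V/def2-TZVP//B3LYP-D3(BJ)/def2-SVP in the gas phase that comes to 21.7 kcal/mol.

The path ends with a reaction energy in electronic energy between the minima at the two ends of the path at ωB97M-V/def2-TZVP//B3LYP-D3(BJ)/def2-SVP in the gas phase that comes to -82.1 kcal/mol. The same two minima show a reaction energy in electronic energy between the minima at the two ends of the path at B3LYP-D3(BJ)/def2-SVP in the gas phase that comes to -74.7 kcal/mol. The two sides also have a reaction energy in electronic energy between the separate, relaxed molecules of the two sides at ωB97M-V/def2-TZVP//B3LYP-D3(BJ)/def2-SVP in the gas phase that comes to -87.8 kcal/mol. The blind forecast of -60.0 kcal/mol for the reaction energy in electronic energy between the separate, relaxed molecules of the two sides at ωB97M-V/def2-TZVP//B3LYP-D3(BJ)/def2-SVP in the gas phase was 27.8 kcal/mol too high.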